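`O=[S@@:9]1[CH2:2][CH:1]=[CH:3][CH2:7][O:5]1>>O=[S:9]=[O:5].[CH2:2]=[CH:1][CH:3]=[CH2:7]`

`C[Si](C)(C)O[C:1]1=[CH:3][CH2:7][O:5][S@@:9](=O)[CH2:2]1>>C[Si](C)(C)O[C:1]([CH:3]=[CH2:7])=[CH2:2].O=[S:9]=[O:5]`

The two reactions drawn here belong to one class: read from left to right, each is a retro-hetero-Diels-Alder loss of sulfur dioxide from a sultine to a diene.

Both the hydrogen member and the trimethylsiloxy member start from the same six-membered ring, which runs from S9 through C2, C1, C3, C7 and O5 back to S9. Within it, C1 and C3 carry the one carbon-carbon double bond, C2 and C7 are ring carbons with no substituent, and O5 links C7 to the sulfur. Outside the ring, S9 also bears an unlabelled oxygen through a double bond. In both reactions two bonds break, C2-S9 and C7-O5, and no bond forms between atoms that were apart. The ring opens at these two places and comes apart into two molecules. C2-C1 rises to a double bond, C3-C7 rises to a double bond, C1-C3 drops to a single bond, and O5-S9 rises to a double bond. The two members differ at C1 alone. The hydrogen member has a hydrogen there; the trimethylsiloxy member has the trimethylsiloxy group, joined to C1 through its oxygen. C1 is an end of neither breaking bond; it stands next to C2, an end of C2-S9. Sulfur dioxide, made up of S9, O5 and the unlabelled oxygen, leaves in both reactions. The hydrogen member gives butadiene; the trimethylsiloxy member gives the chain C2, C1, C3, C7 as a diene with the trimethylsiloxy group on the inner carbon C1.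

One set of geometries, from the gas phase, serves both media; which barrier is the lower is said only for gaps over 1.0 kcal/mol; a barrier means, for both members, the height above the reactant at its lowest located minimum; electronic energy and the level B3LYP-D3(BJ)/def2-SVP apply to every barrier here. The members are compared by their exo transition states, and the endo ones are left out. In the gas phase one finds a barrier of 21.2 kcal/mol for the hydrogen member and of 18.6 kcal/mol for the trimethylsiloxy member; the trimethylsiloxy member's is the lower by 2.6 kcal/mol. In a conductor-like polarizable continuum model of acetonitrile, the hydrogen member has a barrier of 21.7 kcal/mol and the trimethylsiloxy member one of 17.5 kcal/mol; between the two lies a gap of 4.2 kcal/mol, the trimethylsiloxy member being the lower. From the gas phase to the conductor-like model of acetonitrile the hydrogen member's barrier moves by +0.5 kcal/mol and the trimethylsiloxy member's by -1.1 kcal/mol; the trimethylsiloxy member's barrier less the hydrogen member's makes a gap of -2.6 kcal/mol before the change and of -4.2 kcal/mol after, a move of 1.6 kcal/mol. Over 240 counted pairs, made of 221 reactions of this class, a barrier's move has a median size of 0.5 kcal/mol, a gap's move one of 0.3 kcal/mol, and eight of ten gaps move by no more than 0.7 kcal/mol; the order that is called in the gas phase, in 117 pairs, stands in the conductor-like model of acetonitrile in 109, is turned round in none and is too close to call in 8; this pair is among those counted. Turning to a further pair of the class, carry the gap over from the gas phase to the conductor-like model of acetonitrile unchanged and allow 0.7 kcal/mol, which covers eight cases of ten; against a gap's 0.3 kcal/mol, a barrier's own median move is 0.5 kcal/mol: more, but not twice as much; none of these numbers says how accurate the continuum model is. This pair's gap moves by 1.6 kcal/mol, beyond the allowance of 0.7 kcal/mol; the pair's order holds: the trimethylsiloxy member has the lower barrier in the gas phase and in the conductor-like model of acetonitrile.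

How often such an estimate holds was counted on some computed cases of the class; for further cases it may hold less often.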